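Let us put the step on the board: `CCOC(=O)[C:9]#[N+:7][S-:5].CC[C:4]#[C:6]C(=O)OC>>CCOC(=O)[c:9]1[n:7][s:5][c:4](CC)[c:6]1C(=O)OC`. The forecaster thought first of the energy: closing a five-membered ring from these two molecules should run strongly downhill. The step drawn here, read from left to right, is a 1,3-dipolar cycloaddition of a nitrile sulfide to an alkyne. Partner A is `CCOC(=O)[C:9]#[N+:7][S-:5]`, which bears S5, N7 and C9, and partner B is `CC[C:4]#[C:6]C(=O)OC`, which bears C4 and C6.

Let us read the drawing slowly. In partner A the nitrogen N7 stands between S5 and C9, and C9 carries an ester group. In partner B the triple bond joins C4 and C6; C6 carries the other ester group and C4 an ethyl group. Two bonds must form to close the ring, C9-C6 and S5-C4.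

The forecaster reasoned that two electron-poor partners would match less well than a polarized pair. It thought that this mismatch would push the barrier up, and that the reactive dipole and the downhill closure should keep it within bounds. The forecaster pictured sulfur as a large, soft atom whose forming bond should stay long for its degree of advancement. It reasoned that S5 would be the nucleophilic end and reach for C4, the carbon beta to the ester on C6, while C9 should be made electrophilic by its own ester and approach C6. The forecaster expected both bonds to be partly formed at the transition state, with C9-C6 the shorter of the two. The forecaster concluded that a large release of energy and forming bonds still long should put the transition state early on the path.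

Now we turn to the calculation, where the path has a single stage. For the energies we fix our convention: barriers are counted from the complex of the two partners; unless something else is named they are given in enthalpy, in the gas phase, at ωB97M-V/def2-TZVP//B3LYP-D3(BJ)/def2-SVP. Over the whole path the calculation gives a -84.9 kcal/mol reaction energy in enthalpy between the minima at the two ends of the path at ωB97M-V/def2-TZVP//B3LYP-D3(BJ)/def2-SVP in the gas phase.

Next we take the climb apart into what each partner pays to reach its shape at the saddle point and what the two get back from meeting there. The 13.5 kcal/mol of electronic energy to distort partner A, the 9.4 kcal/mol of electronic energy to distort partner B and the electronic interaction energy of -20.5 kcal/mol between them add up to the barrier of 2.4 kcal/mol in electronic energy above the separated molecules at B3LYP-D3(BJ)/def2-SVP in the gas phase. The electronic distortion energy of partner B at B3LYP-D3(BJ)/def2-SVP in the gas phase, 9.4 kcal/mol, is smaller than that of partner A, 13.5 kcal/mol.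

Back on the convention we set, the number we came for is a barrier of 12.6 kcal/mol in enthalpy above the complex of the two partners at ωB97M-V/def2-TZVP//B3LYP-D3(BJ)/def2-SVP in the gas phase. The blind forecast of 14.0 kcal/mol for the barrier in enthalpy above the complex of the two partners at ωB97M-V/def2-TZVP//B3LYP-D3(BJ)/def2-SVP in the gas phase was 1.4 kcal/mol too high, which counts as a hit.

Now the geometry, and we write the target on the board. The finished ring has C9-C6 at 1.44 Å at the product end of the path and S5-C4 at 1.73 Å. At the saddle point the optimised structure has C9-C6 at 2.30 Å at the transition state. The forecast of 2.28 Å for C9-C6 was 0.02 Å too short, which counts as a hit. The sulfur side of the same structure has S5-C4 at 2.73 Å. The forecast of 2.50 Å for S5-C4 was 0.23 Å too short.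

A second scale helps us here: the bond orders are of Wiberg's kind, in the IAO basis and the charges are IAO charges, at B3LYP-D3(BJ)/def2-SVP. On that scale the forming bonds appear as C9-C6 with a bond order of 0.22 at the transition state and S5-C4 with a bond order of 0.23. The bonds drawn as triple in the two partners stand at C9-N7 with a bond order of 2.20 and C6-C4 with a bond order of 2.49. We can write the progress of each forming bond beside its label: C9-C6 has covered 18% of the way to its product bond order, and S5-C4 has covered 19% of the way to its product bond order. S5-C4 and C9-C6 are about equally far along at the transition state, with a synchronicity of 0.97 at the transition state. As to where the saddle point lies along the path, the blind forecast that the transition state would be early holds: the transition state is early.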